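Take the two carbons that carry the nitrogens in `C=CC[C@@H]1C[C@H:3]2[CH:6]=[N:5][C@@H:8]1[N:2]=[N:1]2>>C=CC[C@@H]1C[CH:3]=[CH:6][N:5]=[CH:8]1.[N:1]#[N:2]`. C3 bears N1, C6, a ring methylene and one hydrogen, and C8 bears N2, N5, the ring carbon that holds the allyl group and one hydrogen. The allyl group therefore sits on the ring carbon next to C8, and no bond of that group changes as drawn. Three bridges of two atoms each link C3 and C8: the N1-N2 unit, the C6-N5 imine unit, and a saturated bridge made of the methylene and the allyl-bearing carbon.

As drawn, from left to right, this step is a retro-Diels-Alder loss of dinitrogen from the bridged adduct of an azine and an alkene or allene.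

As drawn, C3-N1 and N2-C8 break. C6-N5 drops to a single bond, C3-C6 rises to a double bond, C8-N5 rises to a double bond, and N1-N2 rises to a triple bond. The organic product is a six-membered ring that still carries the allyl group, and the second product is dinitrogen.

What should such a step cost? The forecaster reasoned that both breaking carbon-nitrogen bonds should be weak and should stretch in concert. It expected dinitrogen as the departing fragment to ease the barrier further. The forecaster argued that the new triple bond should supply the main driving force. Conjugation between the new carbon-carbon and carbon-nitrogen double bonds should add to that drive. The forecaster concluded that the products should lie beneath the reactant.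

Unless something else is named, an energy here is an electronic energy at ωB97M-V/def2-TZVP on geometries from B3LYP-D3(BJ)/def2-SVP in the gas phase and a barrier is counted from the reactant at its lowest located minimum. For the climb to the saddle point, the calculation finds an 11.5 kcal/mol barrier above the reactant at its lowest located minimum, in electronic energy at ωB97M-V/def2-TZVP//B3LYP-D3(BJ)/def2-SVP in the gas phase. The blind forecast of 19.0 kcal/mol for the barrier in electronic energy above the reactant at its lowest located minimum at ωB97M-V/def2-TZVP//B3LYP-D3(BJ)/def2-SVP in the gas phase came out 7.5 kcal/mol too high.

That figure is the bare electronic energy, and the other kinds of energy start from it. With zero-point energy included, the step shows a 9.5 kcal/mol barrier above the reactant at its lowest located minimum, in electronic energy with zero-point energy at ωB97M-V/def2-TZVP//B3LYP-D3(BJ)/def2-SVP in the gas phase. The enthalpy of activation is the enthalpy difference between the saddle point and the reactant, which includes the zero-point energy and the thermal energy of the molecule at the chosen temperature. This saddle point carries a 9.8 kcal/mol barrier above the reactant at its lowest located minimum, in enthalpy at ωB97M-V/def2-TZVP//B3LYP-D3(BJ)/def2-SVP in the gas phase. Free energy comes next, with all modes harmonic, and here the step shows a 9.2 kcal/mol barrier above the reactant at its lowest located minimum, in free energy (harmonic, 1 atm) at ωB97M-V/def2-TZVP//B3LYP-D3(BJ)/def2-SVP in the gas phase. Treating the low modes after Grimme yields a 9.3 kcal/mol barrier above the reactant at its lowest located minimum, in free energy (low modes after Grimme, 1 atm) at ωB97M-V/def2-TZVP//B3LYP-D3(BJ)/def2-SVP in the gas phase.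

The standard state is the remaining variable. In the molar standard state, the harmonic treatment yields a 9.2 kcal/mol barrier above the reactant at its lowest located minimum, in free energy (harmonic, 1 M) at ωB97M-V/def2-TZVP//B3LYP-D3(BJ)/def2-SVP in the gas phase. The Grimme treatment in that standard state yields a 9.3 kcal/mol barrier above the reactant at its lowest located minimum, in free energy (low modes after Grimme, 1 M) at ωB97M-V/def2-TZVP//B3LYP-D3(BJ)/def2-SVP in the gas phase.

What remains is where the step leads. The path ends with a reaction energy that comes to -34.6 kcal/mol between the minima at the two ends of the path, in electronic energy at ωB97M-V/def2-TZVP//B3LYP-D3(BJ)/def2-SVP in the gas phase. The same path shows a reaction energy that comes to -32.4 kcal/mol between the minima at the two ends of the path, in electronic energy at B3LYP-D3(BJ)/def2-SVP in the gas phase. The separated molecules show a reaction energy that comes to -33.0 kcal/mol between the separate, relaxed molecules of the two sides, in electronic energy at ωB97M-V/def2-TZVP//B3LYP-D3(BJ)/def2-SVP in the gas phase. The blind forecast of -47.0 kcal/mol for the reaction energy in electronic energy between the separate, relaxed molecules of the two sides at ωB97M-V/def2-TZVP//B3LYP-D3(BJ)/def2-SVP in the gas phase came out 14.0 kcal/mol too low.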